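`C[O:9][CH2:8][O:7][CH2:3]N`

A: Begin with the ring of atoms in which the bonds change. At the saddle point the reacting atoms C3, O7, C8 and O9 form a ring of four atoms.

B: Show me the molecule, then the bookkeeping.

A: The reactant is `C[O:9][CH2:8][O:7][CH2:3]N`. The chain runs from the methyl group to O9, then C8, then O7, then C3, and C3 carries the amino group. The products are `[O:7]=[CH2:8]` and `C[O:9][CH2:3]N`.

B: So the middle methylene and one oxygen leave as a carbonyl compound, and the methoxy oxygen ends up on the carbon next to nitrogen.

A: Yes. C3-O9 forms. C3-O7 breaks. C8-O9 breaks. C8-O7 rises to a double bond. The whole step is `C[O:9][CH2:8][O:7][CH2:3]N>>[O:7]=[CH2:8].C[O:9][CH2:3]N`.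

B: Every reacting atom sits in that ring, and each of its four edges changes. How high is the barrier for such an exchange, and how does the answer move when the level changes?

A: A convention comes before any energy: unless something else is named, an energy here is an electronic energy at B3LYP-D3(BJ)/def2-SVP in the gas phase, and a barrier is counted from the minimum at the reactant end of the path. The saddle point and the minima on both sides were optimised there, and the other levels are single points on those structures.

B: Then the geometry's own level.

A: For the climb the calculation finds a barrier in electronic energy above the minimum at the reactant end of the path at B3LYP-D3(BJ)/def2-SVP in the gas phase that comes to 55.6 kcal/mol. Between the ends of the path it has a reaction energy of 12.0 kcal/mol in electronic energy between the minima at the two ends of the path at B3LYP-D3(BJ)/def2-SVP in the gas phase.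

B: Next level, same questions.

A: The second treatment yields a barrier in electronic energy above the minimum at the reactant end of the path at M06-2X/def2-TZVP//B3LYP-D3(BJ)/def2-SVP in the gas phase that comes to 61.1 kcal/mol. As for the shift, going from B3LYP-D3(BJ)/def2-SVP to M06-2X/def2-TZVP//B3LYP-D3(BJ)/def2-SVP, in electronic energy in the gas phase, raises the barrier, counted from the minimum at the reactant end of the path, by 5.5 kcal/mol. The two ends are then separated by a reaction energy of 14.8 kcal/mol in electronic energy between the minima at the two ends of the path at M06-2X/def2-TZVP//B3LYP-D3(BJ)/def2-SVP in the gas phase.

B: And the third?

A: Here the computed result is a barrier in electronic energy above the minimum at the reactant end of the path at ωB97M-V/def2-TZVP//B3LYP-D3(BJ)/def2-SVP in the gas phase that comes to 58.1 kcal/mol. Against the starting level, going from B3LYP-D3(BJ)/def2-SVP to ωB97M-V/def2-TZVP//B3LYP-D3(BJ)/def2-SVP, in electronic energy in the gas phase, raises the barrier, counted from the minimum at the reactant end of the path, by 2.5 kcal/mol.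

B: What separates the ends of the path there?

A: For that the computation returns a reaction energy of 12.9 kcal/mol in electronic energy between the minima at the two ends of the path at ωB97M-V/def2-TZVP//B3LYP-D3(BJ)/def2-SVP in the gas phase.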